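On seeing `O=C/[CH:2]=[CH:5]/[O:8][CH2:3][CH:1]=[CH2:9]` beside `O=C[C@H:2]([CH2:9][CH:1]=[CH2:3])[CH:5]=[O:8]`, the forecaster thought of an allyl group that migrates from oxygen to carbon through a cyclic arrangement of the reacting atoms. The drawn structures fix the bookkeeping. O8-C3 breaks and C2-C9 forms. C5-O8 rises to a double bond and C2-C5 drops to a single bond. Within the allyl part C3-C1 rises to a double bond and C1-C9 drops to a single bond. The reacting atoms form a ring of six atoms at the transition state, in a chair shape, with the aldehyde carbonyl group on C2 s-trans to the reacting C2-C5 double bond. C2 bears an aldehyde group in the reactant, and in the product it carries two of them.

The forecaster reasoned that this aldehyde group would act in two opposite ways. It should stabilise the reactant through conjugation with the enol ether double bond, which by itself would make the climb harder. The forecaster argued that the same group would also take up electron density from the vinyl ether fragment as the carbon-oxygen bond gives way, and that this help should count for more at the saddle point than in the ground state. On balance the forecaster expected a barrier somewhat below that of an allyl vinyl ether without the substituent.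

For the geometry, the forecaster reasoned that the aldehyde group on the bond-forming carbon should let the breaking of the carbon-oxygen bond run in front of the making of the carbon-carbon bond. The breaking bond was expected to be appreciably stretched while the new bond would still be weakly developed. From these two distances the forecaster concluded that the saddle point would lie roughly midway along the reaction coordinate.

The geometry of the optimised saddle point comes before any energy. It has a single imaginary frequency of 384i cm-1, and the forming contact appears as a C2-C9 distance of 2.38 Å at the transition state. On this contact, the forecast of 2.30 Å for C2-C9 was 0.08 Å too short, which counts as a hit. For scale, the finished bond corresponds to a C2-C9 distance of 1.55 Å at the product end of the path. The ether bond starts from an O8-C3 distance of 1.43 Å at the reactant end of the path, and the calculation finds an O8-C3 distance of 1.99 Å at the transition state. The forecast of 2.00 Å for O8-C3 was 0.01 Å too long, which counts as a hit.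

How much bonding these distances carry is a separate question, and a convention is needed for it: the charges are IAO charges and the bond orders are of Wiberg's kind, in the IAO basis, at B3LYP-D3(BJ)/def2-SVP. The computed structure shows C2-C9 with a bond order of 0.27 at the transition state and O8-C3 with a bond order of 0.37. Expressed as progress, C2-C9 has made 29% of its change in bond order, while O8-C3 has made 59% of its change in bond order. The four bonds that only change their order stand at C5-O8 with a bond order of 1.46, C3-C1 with a bond order of 1.41 and C2-C5 with a bond order of 1.41, along with C1-C9 with a bond order of 1.55. In the calculation along the path the bonds change in one stage, with a synchronicity of 0.65 at the transition state. The charge on the ether oxygen goes from -0.30 e on O8 at the reactant end of the path to -0.41 e on O8 at the transition state. For the pair of bonds as a whole, the two forming and breaking bonds have made 44% of their change in bond order on average. As to where that places the saddle point, the blind forecast that the transition state would be central holds: the transition state is central.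

The energies remain, and they need their convention: the level is ωB97X-D/def2-TZVP//B3LYP-D3(BJ)/def2-SVP in the gas phase and the energies are given in electronic energy, unless something else is named; a barrier is counted from the reactant at its lowest located minimum. The rearrangement has a -11.0 kcal/mol reaction energy in electronic energy between the separate, relaxed molecules of the two sides at ωB97X-D/def2-TZVP//B3LYP-D3(BJ)/def2-SVP in the gas phase. The climb to the chair saddle point is a barrier in electronic energy above the reactant at its lowest located minimum at ωB97X-D/def2-TZVP//B3LYP-D3(BJ)/def2-SVP in the gas phase that comes to 33.7 kcal/mol. Concerning this height, the blind forecast of 26.0 kcal/mol for the barrier in electronic energy above the reactant at its lowest located minimum at ωB97X-D/def2-TZVP//B3LYP-D3(BJ)/def2-SVP in the gas phase was 7.7 kcal/mol too low.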